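Which bonds have to be made and broken in `CC(C)[C:8]1=[CH:10][C@@H:3]2[CH2:11][CH2:7][C@H:4]1[C:2](C#N)=[C:5]2C#N>>CC(C)[c:8]1[cH:10][cH:3][c:5](C#N)[c:2](C#N)[cH:4]1.[CH2:11]=[CH2:7]`?

As drawn, from left to right, this step is a retro-Diels-Alder loss of an alkene from a bicyclooctadiene to an arene.

What does the reactant hold? Its two bridgehead carbons are C3 and C4, each bearing one hydrogen, and three bridges of two carbons join them. One bridge is the pair of methylene carbons C11 and C7, with C11 on C3 and C7 on C4. A second runs from C3 through C10 and C8 to C4 and holds the double bond C10-C8; C10 bears a hydrogen and C8 the isopropyl group. The third runs from C3 through C5 and C2 to C4 and holds the double bond C2-C5, with one cyano group on C5 and one on C2.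

Which bonds break? There are two, C3-C11 and C4-C7, the single bonds that tie the saturated bridge to its bridgeheads.

Which bonds are made? Every pair of atoms bonded in the products is already bonded in the reactant, so no new connection appears between separate atoms. What changes is bond order. C7-C11 rises to a double bond, and this pair of carbons departs as ethene, `C=C`.

What becomes of the other six carbons? C3-C10, C3-C5, C8-C4 and C4-C2, all drawn single in the reactant, gain double-bond character, while C10-C8 and C2-C5 drop in bond order. The new feature of `CC(C)[c:8]1[cH:10][cH:3][c:5](C#N)[c:2](C#N)[cH:4]1` is its benzene ring, in which C3 and C4 each bear a hydrogen and two ring neighbours, and the isopropyl group on C8 stands across the ring from the cyano group on C5.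

Barriers from the reactant at its lowest located minimum, in electronic energy, in the gas phase, on geometries optimised at B3LYP-D3(BJ)/def2-SVP. At B3LYP-D3(BJ)/def2-SVP this step's barrier is 31.4 kcal/mol, at B3LYP-D3(BJ)/def2-TZVP 28.6 kcal/mol: a move by -2.8 kcal/mol. Its class, 112 steps computed alike, has a median of -2.5 kcal/mol for that change, with eight of ten from -2.8 kcal/mol to -2.1 kcal/mol: this step lies at the lower edge of that span. In eight of ten or more of these steps the class's median, added to the barrier at B3LYP-D3(BJ)/def2-SVP, gave the barrier at B3LYP-D3(BJ)/def2-TZVP to within 0.4 kcal/mol: on a next step of the class computed alike allow for that much. For this step the sum is 28.9 kcal/mol and the barrier at B3LYP-D3(BJ)/def2-TZVP 28.6 kcal/mol: 0.3 kcal/mol apart, within the allowance; with nothing added the two barriers lie 2.8 kcal/mol apart; this step is itself among the 112 steps counted. With the geometries unchanged, a better level, ωB97M-V/def2-TZVP, gives this step a barrier of 37.4 kcal/mol.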